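`COC(=O)[N:1]=[N+:5]=[N-:2].COC[CH:8]=[CH2:6]`

In both reactions the azide `COC(=O)[N:1]=[N+:5]=[N-:2]` carries an ester group on N1, while N2 and N5 bear no substituent. Its two terminal nitrogens, N1 and N2, are the atoms that take up new bonds, with N5 between them. The partner is an alkene with a bare methylene end, C6, and a substituted end, C8. In `COC(=O)[N:1]=[N+:5]=[N-:2].COC[CH:8]=[CH2:6]>>COC[C@@H:8]1[N:2]=[N:5][N:1](C(=O)OC)[CH2:6]1` the group on C8 is methoxymethyl, and in `COC(=O)[N:1]=[N+:5]=[N-:2].O=C[CH:8]=[CH2:6]>>COC(=O)[N:1]1[N:5]=[N:2][C@@H:8](C=O)[CH2:6]1` it is formyl. The methoxymethyl group joins C8 through a methylene carbon that carries an ether oxygen; the formyl group joins it through its carbonyl carbon. N1-C6 and N2-C8 form, and C6-C8 and N1-N5 drop to single bonds. Each product holds a five-membered ring. The varied group thus sits on an atom that gains a bond, and C6 stands next to that atom.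

Three questions are open. How high is the barrier in each member? What happens to each of the two new bonds at the transition state? Where does each reaction end?

The level here is ωB97M-V/def2-TZVP//B3LYP-D3(BJ)/def2-SVP in the gas phase and the kind of energy electronic energy, save where another is named; a barrier is measured from the separated molecules. For the barrier, from the formyl member to the methoxymethyl member the barrier in electronic energy above the separated molecules at ωB97M-V/def2-TZVP//B3LYP-D3(BJ)/def2-SVP in the gas phase goes up by 1.9 kcal/mol, from 18.6 kcal/mol to 20.5 kcal/mol.

The transition states come next, and bond orders are Wiberg bond orders in the IAO basis, at B3LYP-D3(BJ)/def2-SVP. As for the place on the path, the transition state is early in both members. The inquiry opens at the carbon that bears the varied group, with N2-C8. How long is that bond in each member? N2-C8 at the transition state of the methoxymethyl member, 2.15 Å, is shorter than that bond at the transition state of the formyl member, 2.30 Å. The other new bond, N1-C6, ties the nitrogen with the ester group to the methylene end. At this bond, N1-C6 at the transition state of the methoxymethyl member, 2.16 Å, is longer than that bond at the transition state of the formyl member, 2.04 Å. Read within each member, N1-C6 at the transition state of the formyl member, 2.04 Å, is shorter than N2-C8, 2.30 Å, whereas N1-C6 at the transition state of the methoxymethyl member, 2.16 Å, and N2-C8, 2.15 Å, are about the same.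

How evenly do the two bonds change? The synchronicity at the transition state of the methoxymethyl member, 0.94, is larger than that at the transition state of the formyl member, 0.86. How far have they come? Here the mean share of their change in bond order that the two forming bonds have made at the transition state of the formyl member, 34%, and that at the transition state of the methoxymethyl member, 34%, are about the same.

Each path finishes at its ring, and for these end points the reaction energy in electronic energy between the separate, relaxed molecules of the two sides at ωB97M-V/def2-TZVP//B3LYP-D3(BJ)/def2-SVP in the gas phase for the formyl member, -27.6 kcal/mol, is higher than that for the methoxymethyl member, -33.1 kcal/mol. A second pair of barriers completes the energies: the barrier in electronic energy above the separated molecules at B3LYP-D3(BJ)/def2-SVP in the gas phase for the formyl member, 11.2 kcal/mol, is lower than that for the methoxymethyl member, 13.4 kcal/mol.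

Does the N1-C6 distance at the transition state go along with the barrier here?

In this pair the lower barrier in electronic energy above the separated molecules at ωB97M-V/def2-TZVP//B3LYP-D3(BJ)/def2-SVP in the gas phase goes with the shorter N1-C6 distance at the transition state.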